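What does the step `c1cc([CH2:2][CH2:7][O:4][CH:3]=[O:5])ccn1>>[OH:5][CH:3]=[O:4].c1cc([CH:2]=[CH2:7])ccn1` change, bond by bond, and what does the calculation make of it?

C2 carries the pyridine ring through the ring carbon opposite the nitrogen, and its other partners are H2, one further hydrogen and C7. C7 is a methylene group bonded to the ester oxygen O4. O4 links C7 to the formyl carbon C3, which bears one hydrogen and the carbonyl oxygen O5. As drawn, from left to right, this step is an ester pyrolysis (syn elimination of an acid from a carboxylic or carbonic ester).

The left side is one molecule, the formate ester `[O:5]=[CH:3][O:4][CH2:7][CH2:2]c1ccncc1`. The right side holds two molecules: formic acid `[O:4]=[CH:3][OH:5]` and the vinylpyridine `[CH2:7]=[CH:2]c1ccncc1`, whose vinyl group stands on the ring carbon that carried the two-carbon chain in the ester. H2 passes from C2 to O5, which makes H2-O5 the new bond on the product side and leaves H2-C2 gone. C7-O4 breaks, and O4 stays with C3. C2-C7 rises to a double bond. O4-C3 rises to a double bond while C3-O5 drops to a single bond, and O5 becomes the hydroxyl oxygen of the acid. At the transition state, H2, C2, C7, O4, C3 and O5 form a ring of six atoms.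

Reaction energies are differences between the separate, relaxed molecules of the two sides; the geometries come from B3LYP-D3(BJ)/def2-SVP and stay the same at both levels; electronic energies in the gas phase are used throughout. This step's reaction energy reads 13.4 kcal/mol at B3LYP/def2-SVP and 17.7 kcal/mol at B3LYP-D3(BJ)/def2-SVP; the shift is +4.3 kcal/mol. Over 220 counted steps of this class, the median shift is +4.8 kcal/mol and eight of ten fall between +3.9 kcal/mol and +6.5 kcal/mol; this step, one of those counted, lies inside that span. For a further step in this class, add 4.8 kcal/mol to the value at B3LYP/def2-SVP, and the result estimates its reaction energy at B3LYP-D3(BJ)/def2-SVP, usually to within 1.7 kcal/mol (how far the span above reaches from its median); what the margin covers is the shift's spread among the counted steps, not the error of either level. Worked on this step, 13.4 kcal/mol plus 4.8 kcal/mol makes 18.2 kcal/mol, against 17.7 kcal/mol at B3LYP-D3(BJ)/def2-SVP; the difference, 0.5 kcal/mol, is inside the margin.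

How often such an estimate holds was counted on some computed cases of the class; for further cases it may hold less often.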